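How high is the barrier of this reaction, when I keep seeing so many different numbers for it?

Let us start with the drawing, before any energy: `Fc1ccc(/[CH:2]=[CH:9]/[CH:8]=[CH2:6])cc1.C[C:7]#[C:3]C#N>>C[C:7]1=[C:3](C#N)[CH2:6][CH:8]=[CH:9][C@@H:2]1c1ccc(F)cc1`. C2 carries the para-fluorophenyl group and C6 is a bare methylene end. On the other partner, C7 carries the methyl group and C3 carries the cyano group.

The step drawn here, read from left to right, is a Diels-Alder reaction with an alkyne as the dienophile.

Two bonds form, C6-C3 and C2-C7, and a six-membered ring closes. C6-C8 drops to a single bond, C9-C2 drops to a single bond and C8-C9 rises to a double bond. The triple bond C3-C7 becomes a ring double bond.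

What might one foresee from that alone? The forecaster reasoned that the aryl group would make the diene a better electron donor. It reasoned that the cyano group would lower the empty orbital of the alkyne, and that this pairing would make an otherwise sluggish partner react. The forecaster expected a toll on the way up, since the diene would have to reach its cisoid shape and give up some conjugation with the ring. The forecaster expected the step to run downhill because two pi bonds would be traded for two sigma bonds. It expected the lost conjugation between ring and diene to temper that gain.

Now for the calculation. What follows is electronic energy at ωB97M-V/def2-TZVP on geometries from B3LYP-D3(BJ)/def2-SVP in the gas phase, with each barrier counted from the separated molecules, wherever nothing else is named. The saddle point stands at a barrier that comes to 21.7 kcal/mol in electronic energy above the separated molecules at ωB97M-V/def2-TZVP//B3LYP-D3(BJ)/def2-SVP in the gas phase. On the height of this saddle point, the blind forecast of 24.0 kcal/mol for the barrier in electronic energy above the separated molecules at ωB97M-V/def2-TZVP//B3LYP-D3(BJ)/def2-SVP in the gas phase proved 2.3 kcal/mol too high.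

That is one number of several, so let us change the kind of energy step by step. Zero-point energy brings a barrier that comes to 23.1 kcal/mol in electronic energy with zero-point energy above the separated molecules at ωB97M-V/def2-TZVP//B3LYP-D3(BJ)/def2-SVP in the gas phase. Enthalpy comes next, with a barrier that comes to 22.3 kcal/mol in enthalpy above the separated molecules at ωB97M-V/def2-TZVP//B3LYP-D3(BJ)/def2-SVP in the gas phase. Passing to free energy, the harmonic treatment gives a barrier that comes to 35.7 kcal/mol in free energy (harmonic, 1 atm) above the separated molecules at ωB97M-V/def2-TZVP//B3LYP-D3(BJ)/def2-SVP in the gas phase.

The treatment of low modes after Grimme gives each vibration an entropy between that of a harmonic oscillator and that of a free rotor, the softer the vibration the closer to the rotor, while zero-point energy and enthalpy stay harmonic. Applied here, it yields a barrier that comes to 36.2 kcal/mol in free energy (low modes after Grimme, 1 atm) above the separated molecules at ωB97M-V/def2-TZVP//B3LYP-D3(BJ)/def2-SVP in the gas phase. Back with the harmonic treatment, switching the standard state gives a barrier that comes to 33.8 kcal/mol in free energy (harmonic, 1 M) above the separated molecules at ωB97M-V/def2-TZVP//B3LYP-D3(BJ)/def2-SVP in the gas phase.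

Now keep the structures fixed and vary the method. On the geometries optimised at B3LYP-D3(BJ)/def2-SVP, the saddle point's and those of the minima on both sides, the barrier in electronic energy above the separated molecules in the gas phase comes to 17.0 kcal/mol at B3LYP-D3(BJ)/def2-SVP, 19.4 kcal/mol at B3LYP-D3(BJ)/def2-TZVP, 19.2 kcal/mol at M06-2X/6-31G(d), 21.7 kcal/mol at ωB97X-D/6-311+G(d,p) and 21.7 kcal/mol at ωB97M-V/def2-TZVP.

At B3LYP-D3(BJ)/def2-SVP, in electronic energy, the SMD (solvation model based on density) continuum model of toluene in place of the gas phase raises the barrier, counted from the separated molecules, by 1.3 kcal/mol.

And where does the step lead? The path ends with a reaction energy that comes to -58.7 kcal/mol in electronic energy between the minima at the two ends of the path at ωB97M-V/def2-TZVP//B3LYP-D3(BJ)/def2-SVP in the gas phase. The blind forecast of -47.0 kcal/mol for the reaction energy in electronic energy between the separate, relaxed molecules of the two sides at ωB97M-V/def2-TZVP//B3LYP-D3(BJ)/def2-SVP in the gas phase proved 14.1 kcal/mol too high.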